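Let us start with what is drawn. On one side we have `O[CH2:1][OH:8]`: C1 carries two hydroxyl groups and two hydrogens, and we label one hydroxyl oxygen O8 with its hydrogen H8, and one carbon-bound hydrogen H1. On the other side we have `CC[N:7]=[O:4]`: an ethyl group sits on N7, and N7 is doubly bonded to O4. The products are `[O:8]=[CH:1]O` and `CC[NH:7][OH:4]`. Four bonds to hydrogen are at stake. C1-H1 breaks and H1-N7 forms. O8-H8 breaks and H8-O4 forms. C1-O8 rises to a double bond, and N7-O4 drops to a single bond. Count round the reacting atoms, C1, H1, N7, O4, H8, O8, and we have a ring of six.

What would one say from the structures alone? The forecaster reasoned that the two hydrogen transfers are not equivalent. It reasoned that moving a hydrogen from one oxygen to another should be cheap, whereas the shift from carbon to nitrogen should carry the cost. O8-H8 was therefore expected to change before C1-H1, and the path was expected to run in two stages through a single saddle point. The forecaster pictured the transition state as central, in the region where C1-H1 is partly broken. On the height, the forecaster argued that the two hydroxyl oxygens on C1 should ease the loss of H1 and that the ring should avoid charge separation. Against this it thought the cost of taking a hydrogen from a saturated carbon and of lining up six atoms would count.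

Now we walk the path. Two conventions before we do: what follows is electronic energy at B3LYP-D3(BJ)/def2-SVP in the gas phase wherever nothing else is named, with each barrier counted from the complex of the two partners, and the bond orders are of Wiberg's kind, in the IAO basis.

We stop where both hydrogens sit between their old and their new partners and look at all four bonds at once: 51% into the stretch of the path in which the bonds change, the electronic energy at B3LYP-D3(BJ)/def2-SVP in the gas phase stands at 15.1 kcal/mol above the complex of the two partners; H1-N7 is 1.41 Å long (bond order 0.32), H8-O4 is 1.48 Å long (0.20), C1-H1 is 1.22 Å long (0.60), O8-H8 is 1.02 Å long (0.67). Where is the saddle point relative to that stop? The calculation says that the transition state lies at 57% of the stretch of the path in which the bonds change. On its position: the blind forecast that the transition state would be central does not hold: judged by how far the bond changes have come, the transition state is early.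

How do the two transfers compare at the top? For the carbon side against the oxygen side, C1-H1 is further along than O8-H8 at the transition state. Along the path as a whole, C1-H1 reaches half of its change at 57% of the stretch of the path in which the bonds change, and O8-H8 reaches half of its change at 68% of that stretch. On the sequence: the blind forecast that O8-H8 would change before C1-H1 along the path has the numbers leaning against it: they put C1-H1 ahead, though not by enough on every measure for a firm call. On the shape of the path: the forecast that the path would run in two stages does not hold: the path runs in one stage.

Next we go to the product end and ask where H1 and H8 have settled and what remains of their old bonds: 97% into the stretch of the path in which the bonds change, the electronic energy at B3LYP-D3(BJ)/def2-SVP in the gas phase stands at -18.5 kcal/mol above the complex of the two partners; H1-N7 is 1.00 Å long (bond order 0.88), H8-O4 is 0.98 Å long (0.75), C1-H1 is 1.94 Å long (0.03), O8-H8 is 1.57 Å long (0.12).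

That leaves the height of the climb. For the path we have just walked the calculation gives a barrier of 15.9 kcal/mol in electronic energy above the complex of the two partners at B3LYP-D3(BJ)/def2-SVP in the gas phase. On the same geometries the calculation also gives a barrier of 24.8 kcal/mol in electronic energy above the complex of the two partners at ωB97M-V/def2-TZVP//B3LYP-D3(BJ)/def2-SVP in the gas phase. On the height: the blind forecast of 22.0 kcal/mol for the barrier in electronic energy above the complex of the two partners at B3LYP-D3(BJ)/def2-SVP in the gas phase lies 6.1 kcal/mol over the calculated value.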